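One pair of molecules, two ways to join them. I start from `C1CC1[C:9]#[N+:2][O-:7]` and `COC[CH:8]=[CH2:6]`, and both paths start there. I read the first structure. C9 carries the cyclopropyl ring and shares a triple bond with N2. N2 bears a formal positive charge, and O7, bonded to N2, a formal negative one. I read the second structure. C6 and C8 are the two ends of a double bond. C6 is the bare methylene end, and C8 carries the methoxymethyl group.

The three-atom unit offers C9 and O7 as its ends. The double bond offers C6 and C8. Two pairings exist, and that is the fork.

On the substituted carbon at oxygen path, C9-C6 forms and O7-C8 forms: `C1CC1[C:9]#[N+:2][O-:7].COC[CH:8]=[CH2:6]>>COC[C@H:8]1[O:7][N:2]=[C:9](C2CC2)[CH2:6]1`. The product is `COC[C@@H:8]1[CH2:6][C:9](C2CC2)=[N:2][O:7]1`. I trace its ring: O7, N2, C9, C6, C8 and back to O7. C8 keeps the methoxymethyl group and sits on O7.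

On the substituted carbon at carbon path the pairing swaps. C9-C8 forms and O7-C6 forms: `C1CC1[C:9]#[N+:2][O-:7].COC[CH:8]=[CH2:6]>>COC[C@H:8]1[C:9](C2CC2)=[N:2][O:7][CH2:6]1`. The product is `COC[C@@H:8]1[CH2:6][O:7][N:2]=[C:9]1C1CC1`. Its ring runs O7, N2, C9, C8, C6 and back to O7. C8 keeps the methoxymethyl group and sits on C9, and C6, now a ring methylene, sits on O7.

Both products have a five-membered ring, and every atom of both molecules ends up in it or on it. In each, C6-C8 drops to a single bond and C9-N2 drops to a double bond. The difference lies only in the partner that each end of the double bond receives.

I have three open questions. How high is the barrier on each path? Which of the two pairings has the smaller one? What sets the two transition states apart?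

I take the pairing of C9 with C6 and of O7 with C8. The reacting atoms form a ring of five atoms at the saddle point. The calculation has C9-C6 at 2.21 Å and O7-C8 at 2.35 Å at the transition state of the substituted carbon at oxygen path. By bond order is meant the Wiberg bond order in the IAO basis, at B3LYP-D3(BJ)/def2-SVP. How far have those two bonds come? On average the two forming bonds stand at 26% of their change in bond order at the transition state of the substituted carbon at oxygen path. The same structure has a synchronicity of 0.87 at the transition state of the substituted carbon at oxygen path.

Now I take the swapped pairing, C9 with C8 and O7 with C6. Here too the reacting atoms form a ring of five atoms. The optimised structure has C9-C8 at 2.23 Å and O7-C6 at 2.27 Å at the transition state of the substituted carbon at carbon path. On average the two forming bonds stand at 28% of their change in bond order. The same structure has a synchronicity of 0.93 at the transition state of the substituted carbon at carbon path.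

Both saddle points are in hand, and I move to energies. The level is ωB97M-V/def2-TZVP//B3LYP-D3(BJ)/def2-SVP in the gas phase and the energies are given in electronic energy, unless something else is named; a barrier is counted from the separated molecules. How high does each pairing go from the same two molecules? From the substituted carbon at oxygen path to the substituted carbon at carbon path the barrier in electronic energy above the separated molecules at ωB97M-V/def2-TZVP//B3LYP-D3(BJ)/def2-SVP in the gas phase goes up by 1.4 kcal/mol, from 12.4 kcal/mol to 13.8 kcal/mol. I commit to the verdict on those two barriers: the substituted carbon at oxygen path is favoured over the substituted carbon at carbon path, of the paths computed.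

What sets the two transition states apart? I begin with the forming bonds. The mean share of their change in bond order that the two forming bonds have made at the transition state of the substituted carbon at oxygen path, 26%, and that at the transition state of the substituted carbon at carbon path, 28%, are about the same. Where do the two structures stand on the way to product? The transition state is early in both paths. And how evenly do the two new bonds form on each path? The synchronicity at the transition state of the substituted carbon at oxygen path, 0.87, is smaller than that at the transition state of the substituted carbon at carbon path, 0.93.

I turn to the two products. The reaction energy in electronic energy between the separate, relaxed molecules of the two sides at ωB97M-V/def2-TZVP//B3LYP-D3(BJ)/def2-SVP in the gas phase on the substituted carbon at carbon path, -49.6 kcal/mol, is higher than that on the substituted carbon at oxygen path, -51.0 kcal/mol. One check remains, on the barriers again. The barrier in electronic energy above the separated molecules at B3LYP-D3(BJ)/def2-SVP in the gas phase on the substituted carbon at oxygen path, 8.2 kcal/mol, and that on the substituted carbon at carbon path, 8.8 kcal/mol, are about the same.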